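`C[C:8]1=[CH:6][CH2:5][CH:2]=[C:1](C(=O)C(F)(F)F)[CH2:3]1`

I look at the ring as drawn. It has six atoms. C8 carries a methyl group. C1 carries a trifluoroacetyl group. C3 sits between those two carbons and holds H3. C5 is bonded to C6 and C2 and holds H5. C8 and C6 share a double bond, and so do C1 and C2. C3 and C5 are the two ring carbons outside those double bonds, and each has a second hydrogen that stays. I write the step out: `C[C:8]1=[CH:6][CH2:5][CH:2]=[C:1](C(=O)C(F)(F)F)[CH2:3]1>>C[c:8]1[cH:6][cH:5][cH:2][c:1](C(=O)C(F)(F)F)[cH:3]1.[H][H]`. The step drawn here, read from left to right, is a loss of dihydrogen from a cyclohexa-1,4-diene to an arene.

Now the bonds. H5-C5 breaks. C3-H3 breaks. H5-H3 forms. Two bonds break and one forms. Those three are what I track.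

The forecaster reasoned that H5 and H3 would leave as one molecule through a single cyclic transition state. The path should then run in one stage, with no intermediate. The forecaster argued that both carbon-hydrogen bonds would have to stretch before H5-H3 could compensate. It expected H5-C5 to change before H5-H3. It reasoned that the trifluoroacetyl group next to C3 would polarise the C3-H3 bond. That polarisation should trim the barrier somewhat below that of a symmetric case. The forecaster judged that the transition state would be central, roughly midway between reactant and product.

I turn to the calculation and fix the terms. The level is B3LYP-D3(BJ)/def2-SVP in the gas phase and the energies are given in electronic energy, unless something else is named; a barrier is counted from the minimum at the reactant end of the path. The bond orders are of Wiberg's kind, in the IAO basis and the charges are IAO charges.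

I take the path from the reactant end. How many stages does it have? The blind forecast that the path would run in one stage holds: the path has a single stage. Where does the transition state lie? The transition state lies at 36% of the stretch of the path in which the bonds change. I check H5-H3, H5-C5 and C3-H3 at that spot: at 36% of the stretch of the path in which the bonds change the electronic energy at B3LYP-D3(BJ)/def2-SVP in the gas phase is 46.5 kcal/mol above the minimum at the reactant end of the path, with H5-H3 at 1.02 Å (bond order 0.44), H5-C5 at 1.53 Å (0.43), C3-H3 at 1.49 Å (0.46).

How high is the climb? The calculation has a 50.5 kcal/mol barrier in electronic energy above the minimum at the reactant end of the path at ωB97M-V/def2-TZVP//B3LYP-D3(BJ)/def2-SVP in the gas phase. Beside it stands a 46.5 kcal/mol barrier in electronic energy above the minimum at the reactant end of the path at B3LYP-D3(BJ)/def2-SVP in the gas phase. The blind forecast of 42.0 kcal/mol for the barrier in electronic energy above the minimum at the reactant end of the path at B3LYP-D3(BJ)/def2-SVP in the gas phase lies 4.5 kcal/mol under the calculated value.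

As for position, the blind forecast that the transition state would be central holds: judged by how far the bond changes have come at the transition state, 49% on average (under 40% early, over 60% late), the transition state is central; the per cent of the stretch says where it lies on the way, which is another measure.

Do H5-C5 and C3-H3 change together or one after the other? Along the path H5-C5 and C3-H3 change together. And H5-C5 against H5-H3, which changes first? The blind forecast that H5-C5 would change before H5-H3 along the path has the numbers leaning in its favour: the bond orders put H5-C5 ahead, though the lead is not wide enough on every measure for a firm call.

Then I look at H5-H3 again, with both carbon-hydrogen bonds beside it: at 74% of the stretch of the path in which the bonds change the electronic energy at B3LYP-D3(BJ)/def2-SVP in the gas phase is 32.9 kcal/mol above the minimum at the reactant end of the path, with H5-H3 at 0.78 Å (bond order 0.86), H5-C5 at 1.93 Å (0.09), C3-H3 at 1.89 Å (0.10). The point at 74% of that stretch is not the path's end: its energy stands 32.6 kcal/mol above the minimum at the product end of the path. The calculation gives a 0.3 kcal/mol reaction energy in electronic energy between the minima at the two ends of the path at B3LYP-D3(BJ)/def2-SVP in the gas phase.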